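`[H]/[N:6]=[C:1](\C)C[CH2:2][CH:11](O)[NH2:4]>>[H]/[N:4]=[CH:11]\O.C[C:1]1([NH2:6])C[CH2:2]1` is the first reaction, and `C[C:5](C)(C)[C:14](=O)[O:8][CH:9]=O>>C[C:5](C)(C)[CH:9]=O.O=[C:14]=[O:8]` is the second reaction. Which stands higher, the barrier of the imine that closes a cyclopropane ring or the barrier of the mixed anhydride that gives off carbon dioxide, and does the gap between the two change on the way from electronic energy to free energy?

The first reaction starts from the open chain `[H]/[N:6]=[C:1](\C)C[CH2:2][CH:11](O)[NH2:4]`. At one end stands C1, which carries a methyl group and a double bond to N6; N6 bears one hydrogen, and these atoms make up the imine group. From C1 the chain runs through an unlabelled methylene carbon to C2, another methylene carbon, and C2 is bonded to C11. At the other end, C11 carries a hydrogen, a hydroxyl group and an amino group, so one carbon holds both oxygen and nitrogen. The nitrogen of that amino group is N4, and H4 is one of its hydrogens.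

Two bonds form in this reaction and two break. C2-C1 forms and closes a ring of three atoms: C1, the unlabelled methylene carbon and C2. C11-C2 breaks, and the chain is cut. N4-H4 breaks and N6-H4 forms, and H4 passes from N4 to N6. C11-N4 rises to a double bond, and C1-N6 drops to a single bond. At the saddle point C1, C2, C11, N4, H4 and N6 form a ring of six atoms.

At the end, `C[C:1]1([NH2:6])C[CH2:2]1` is a cyclopropane ring, and C1 in it carries its methyl group and an amino group built on N6. `[H]/[N:4]=[CH:11]\O` holds C11 with its hydroxyl group and its hydrogen, now doubly bonded to N4, and N4 keeps one hydrogen. The carbon-nitrogen double bond has gone from C1 to C11, from one end of the old chain to the other.

The second reaction starts from `C[C:5](C)(C)[C:14](=O)[O:8][CH:9]=O`, a mixed anhydride in which O8 links two carbonyl carbons. C14 carries a doubly bonded oxygen and is bonded to C5. C5 is the quaternary carbon of a tert-butyl group and carries three methyl groups. C9, across O8, is a formyl carbon with its own hydrogen and its own doubly bonded oxygen. All hydrogens of this molecule sit on the methyl groups and on C9.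

One bond forms here and two break. C5-C9 forms, and the tert-butyl group arrives on the formyl carbon. C5-C14 breaks, and the same group leaves its carbonyl carbon. C9-O8 breaks, and the link between the carbonyl carbons is cut. C14-O8 rises to a double bond. At the saddle point C5, C14, O8 and C9 form a ring of four atoms. At the end, `C[C:5](C)(C)[CH:9]=O` is an aldehyde in which C9 bears the tert-butyl group, its hydrogen and its oxygen, and `O=[C:14]=[O:8]` is carbon dioxide, built from C14, O8 and the doubly bonded oxygen of C14.

Laid next to each other, the drawings share one move. Each drawing loses a carbon-carbon bond and gains a carbon-carbon bond, and in each a fragment departs with a double bond it did not hold at the start. They part in their atoms and in their shapes. The first reaction has nitrogen at both ends of its chain and a hydroxyl group that rides along, while the second holds carbon, oxygen and hydrogen alone. A ring of three carbons appears in the first reaction, and every structure drawn for the second reaction is open-chain.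

Set beside each other, one or more of the bonds that form or break in the first reaction end at a hydrogen atom, in the second reaction none does; both start from one molecule and end as more than one; the two are paired because their electronic barriers lie within 5.0 kcal/mol, their heavy atoms within three, they share no molecule and are not of one class.

All barriers here stand at ωB97M-V/def2-TZVP on geometries from B3LYP-D3(BJ)/def2-SVP in the gas phase; each barrier is counted from the minimum at the reactant end of the path. Zero-point and thermal terms come from a frequency calculation at B3LYP-D3(BJ)/def2-SVP, at 298.15 K.

The barrier of the first reaction, kind by kind, in kcal/mol: 77.9 (electronic energy), 73.7 (with zero-point energy), 73.7 (enthalpy), 74.2 (free energy, harmonic, 1 atm), 73.9 (free energy, low modes after Grimme, 1 M). The barrier of the second reaction, kind by kind, in kcal/mol: 80.4 (electronic energy), 78.3 (with zero-point energy), 78.2 (enthalpy), 78.8 (free energy, harmonic, 1 atm), 78.6 (free energy, low modes after Grimme, 1 M).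

A move of the standard state from 1 atm to 1 M changes neither free-energy barrier: one species goes in and one saddle point comes out in each reaction. Apart from the standard state, the last step moves the first reaction's barrier by about -0.2 and the second's by about -0.2 kcal/mol: the low modes' treatment after Grimme.

The second reaction's barrier is the higher in both: by 2.5 kcal/mol in electronic energy and by 4.7 kcal/mol in free energy (low modes after Grimme, 1 M), a gap wider by 2.2 kcal/mol. Zero-point energy changes the first reaction's barrier less the second's by -2.1, the step to enthalpy by +0.1, the step to free energy by -0.1 and the last step by -0.1 kcal/mol; a plus raises the first reaction's barrier against the second's. Of the four steps zero-point energy moves the gap most; among pairs of this kind (a hydrogen at the changing bonds in one reaction alone; both from one molecule to more than one) chosen as this one is, computed alike, in which one step leads at all, it is that step in 81 of every 100. Zero-point energy shifts the first reaction's barrier by -4.2 and the second reaction's by -2.1 kcal/mol; the lower of the two steps is the first reaction's.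

N4-H4, the bond that breaks, sits in the amino group on C11, at the end of the chain across from the imine group. Counted off the drawings, the first reaction has twelve bonds to hydrogen at its start and the second ten. The first reaction has twelve modes above 2,500 cm-1 in the reactant and eleven at the saddle point; the second has ten and ten; in both the first count equals the number of bonds to hydrogen atoms; N4-H4, the one bond to hydrogen that breaks in the first reaction, stands beside one such mode that is missing at its saddle point; the second reaction has no bond to hydrogen that breaks and keeps every such mode. Of the two zero-point steps the modes above 2,500 cm-1 give -4.6 in the first reaction and -0.1 kcal/mol in the second, the lower in the first reaction; all other modes together give +0.4 in the first and -2.0 kcal/mol in the second.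

The zero-point step is the lower where a hydrogen is among the atoms whose bonds form or break, as in 82 of 100 pairs of this kind; here every pair of the kind is counted, whichever step leads, and only the two zero-point steps are compared. Stretches of bonds to hydrogen make up the modes above 2,500 cm-1; the first reaction's saddle point has one such stretch fewer than the reactant, that of the bond to hydrogen that breaks, and that stretch's zero-point energy comes off the barrier; the modes above 2,500 cm-1 put 4.5 kcal/mol between the two zero-point steps, and all other modes together close 2.4 kcal/mol of that gap again.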